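`Fc1c(F)c(F)c(/[CH:6]=[CH:4]/[CH2:9][S:2][C:8]#[N:5])c(F)c1F`

The bond to make is N5-C6 and the bond to break is S2-C9, as drawn here: `Fc1c(F)c(F)c(/[CH:6]=[CH:4]/[CH2:9][S:2][C:8]#[N:5])c(F)c1F>>Fc1c(F)c(F)c([C@@H:6]([N:5]=[C:8]=[S:2])[CH:4]=[CH2:9])c(F)c1F`. In the reactant, S2 stands between the methylene carbon C9 and the cyano carbon C8, while C6 carries the ring with five fluorines and a double bond to C4. On the product side, N5 stands on C6, S2 is bound to C8 alone, and the chain ends in a vinyl group. C4-C6 drops to a single bond and C9-C4 rises to a double bond. At the other end of the molecule, C8-S2 rises to a double bond and N5-C8 goes from triple to double.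

As drawn, from left to right, this step is a [3,3]-sigmatropic rearrangement of an allylic cyanate or thiocyanate to an isocyanate or isothiocyanate.

The saddle point and the minima on both sides were optimised at B3LYP-D3(BJ)/def2-SVP in gas phase, and at the saddle point the reacting atoms form a ring of six atoms. Every other level below is a single point on those geometries. How high is the barrier at each level, and how far apart do the levels put it? What does each level say about the product against the reactant?

Unless the sentence names something else, read every energy as electronic energy at B3LYP-D3(BJ)/def2-SVP in the gas phase and every barrier as measured from the reactant at its lowest located minimum. The starting figure for this rearrangement is an 18.8 kcal/mol barrier in electronic energy above the reactant at its lowest located minimum at B3LYP-D3(BJ)/def2-SVP in the gas phase. The first single point gives a 21.0 kcal/mol barrier in electronic energy above the reactant at its lowest located minimum at B3LYP/def2-SVP//B3LYP-D3(BJ)/def2-SVP in the gas phase. With the basis set changed, the calculation has a 19.9 kcal/mol barrier in electronic energy above the reactant at its lowest located minimum at B3LYP-D3(BJ)/def2-TZVP//B3LYP-D3(BJ)/def2-SVP in the gas phase. Another functional on the original basis set brings a 22.3 kcal/mol barrier in electronic energy above the reactant at its lowest located minimum at PBE0-D3(BJ)/def2-SVP//B3LYP-D3(BJ)/def2-SVP in the gas phase. The last single point, with its own functional and basis set, comes to a 26.3 kcal/mol barrier in electronic energy above the reactant at its lowest located minimum at M06-2X/6-311+G(d,p)//B3LYP-D3(BJ)/def2-SVP in the gas phase.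

Now the product against the reactant, in the same order. The structures as optimised carry a -5.4 kcal/mol reaction energy in electronic energy between the reactant and the product, each at its lowest located minimum at B3LYP-D3(BJ)/def2-SVP in the gas phase. The first single point gives a -4.6 kcal/mol reaction energy in electronic energy between the reactant and the product, each at its lowest located minimum at B3LYP/def2-SVP//B3LYP-D3(BJ)/def2-SVP in the gas phase. Next comes a -0.4 kcal/mol reaction energy in electronic energy between the reactant and the product, each at its lowest located minimum at B3LYP-D3(BJ)/def2-TZVP//B3LYP-D3(BJ)/def2-SVP in the gas phase. The calculation then has a -6.4 kcal/mol reaction energy in electronic energy between the reactant and the product, each at its lowest located minimum at PBE0-D3(BJ)/def2-SVP//B3LYP-D3(BJ)/def2-SVP in the gas phase. The last entry is a -0.6 kcal/mol reaction energy in electronic energy between the reactant and the product, each at its lowest located minimum at M06-2X/6-311+G(d,p)//B3LYP-D3(BJ)/def2-SVP in the gas phase.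

How large is each difference in the barrier, then, set against the level of the geometry? For the first single point, with B3LYP-D3(BJ)/def2-SVP as the reference, B3LYP/def2-SVP//B3LYP-D3(BJ)/def2-SVP gives a barrier, counted from the reactant at its lowest located minimum, that is 2.2 kcal/mol higher, in electronic energy in the gas phase. For the change of basis set, with B3LYP-D3(BJ)/def2-SVP as the reference, B3LYP-D3(BJ)/def2-TZVP//B3LYP-D3(BJ)/def2-SVP gives a barrier, counted from the reactant at its lowest located minimum, that is 1.1 kcal/mol higher, in electronic energy in the gas phase. For the other functional on the original basis set, with B3LYP-D3(BJ)/def2-SVP as the reference, PBE0-D3(BJ)/def2-SVP//B3LYP-D3(BJ)/def2-SVP gives a barrier, counted from the reactant at its lowest located minimum, that is 3.5 kcal/mol higher, in electronic energy in the gas phase. For the last single point, with B3LYP-D3(BJ)/def2-SVP as the reference, M06-2X/6-311+G(d,p)//B3LYP-D3(BJ)/def2-SVP gives a barrier, counted from the reactant at its lowest located minimum, that is 7.5 kcal/mol higher, in electronic energy in the gas phase.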